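The forecaster could see the drawn structures, the bonds that change, the level of theory and the medium; it could see no number of the calculation, neither an energy nor a length. The structures it had before it are those of `COC(=O)[C@@H]1[C@@H](OC)[C@H:5]2[N:8]=[N:6][C@:2]1(C)[N:1]=[N:9]2>>COC(=O)[C@@H]1[C@@H](OC)[CH:5]=[N:8][N:6]=[C:2]1C.[N:9]#[N:1]`. The step drawn here, read from left to right, is a retro-Diels-Alder loss of dinitrogen from the bicyclic adduct of an azine and an alkene.

What can be read off the drawing? The reactant is a bicycle with two bridgehead carbons, C2 and C5, linked by three bridges: N1 and N9, N6 and N8, and the two ring carbons that bear the ester group and the methoxy group. C2 carries a methyl group and stands next to the ester-bearing carbon, while C5 carries a hydrogen and stands next to the methoxy-bearing carbon. C2-N1 and N9-C5 break, so N1 and N9 leave as dinitrogen. C2-N6 and C5-N8 each rises to a double bond, N1-N9 rises to a triple bond, and N8-N6 drops to a single bond. What stays behind is a six-membered ring. That is all the drawing gives; how high the climb is and how far each bond has gone at its top cannot be read from it.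

How high should the barrier be? The forecaster thought that the two carbon-nitrogen single bonds of the bicycle would be weak. It reasoned that a triple bond in free dinitrogen and a conjugated carbon-nitrogen chain would give the step an enormous driving force. It concluded that this step should be an easy one. It guessed a single figure for the barrier on that reasoning.

Are the two breaking bonds alike? The forecaster argued that they should differ. It reasoned that the methyl group on C2 should stabilize partial positive or radical character at that carbon. It expected C2-N1 to stretch further than N9-C5.

How far should they stretch, and what should the transition state look like? The forecaster reasoned that a strongly driven step with an easy barrier should have a transition state that resembles the reactant. It expected neither bond to stretch dramatically. It guessed a longer distance for C2-N1 than for N9-C5. The forecaster concluded that the transition state would be early.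

The forecast stops here, and the calculation takes over. How high is the barrier? Unless something else is named, an energy here is an electronic energy at ωB97X-D/def2-TZVP on geometries from B3LYP-D3(BJ)/def2-SVP in the gas phase, and a barrier is counted from the reactant at its lowest located minimum. For this step the calculation arrives at a barrier in electronic energy above the reactant at its lowest located minimum at ωB97X-D/def2-TZVP//B3LYP-D3(BJ)/def2-SVP in the gas phase that comes to 12.6 kcal/mol. The blind forecast of 14.0 kcal/mol for the barrier in electronic energy above the reactant at its lowest located minimum at ωB97X-D/def2-TZVP//B3LYP-D3(BJ)/def2-SVP in the gas phase was 1.4 kcal/mol too high, which counts as a hit. The step as drawn comes with a reaction energy of -37.4 kcal/mol in electronic energy between the separate, relaxed molecules of the two sides at ωB97X-D/def2-TZVP//B3LYP-D3(BJ)/def2-SVP in the gas phase.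

What do the two breaking bonds do on the way to the top? The computed geometry runs from C2-N1 at 1.49 Å at the reactant end of the path to C2-N1 at 1.85 Å at the transition state. The forecast of 2.10 Å for C2-N1 was 0.25 Å too long. The other breaking bond runs from N9-C5 at 1.47 Å at the reactant end of the path to N9-C5 at 1.78 Å at the transition state. The forecast of 1.98 Å for N9-C5 was 0.20 Å too long.

Which motion carries the molecule across the saddle point? The optimised structure has a single imaginary frequency of 522i cm-1. C2-N1 makes up 51% of the stretching of the two breaking bonds in the imaginary mode, and N9-C5 makes up 49% of the stretching of the two breaking bonds in the imaginary mode.

How far have the bonds come at that point? The bond orders are of Wiberg's kind, in the IAO basis and the charges are IAO charges, at B3LYP-D3(BJ)/def2-SVP. In the calculation the two breaking bonds stand at a bond order of 0.53 for C2-N1 at the transition state and a bond order of 0.59 for N9-C5. The ring shows a bond order of 1.26 for C2-N6, a bond order of 1.26 for C5-N8 and a bond order of 1.55 for N8-N6. The departing pair of nitrogens has a bond order of 2.34 for N1-N9. C2-N1 has covered 44% of the way to its product bond order, and N9-C5 has covered 39% of the way to its product bond order. On average the two breaking bonds stand at 42% of their change in bond order. The blind forecast that the transition state would be early does not hold: the transition state is central.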